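`[CH2:6]1[N:2]([c:3]2nc3n(c(=O)c(cc3c[n:9]2)-c2c(Cl)cccc2Cl)C)[CH2:8][CH2:5][N:1]([O:4]c2cccnc2)[CH2:7]1`

A: Start with the rings. A pyridone is fused to a pyrimidine. The pyridone nitrogen carries a methyl, and the pyridone carbon beside the carbonyl carries a phenyl ring with chlorine on both positions flanking its bond. A piperazine hangs on the pyrimidine through N2-C3, and a pyridine ring is joined to the far nitrogen of the piperazine through O4. `[CH2:6]1[N:2]([c:3]2nc3n(c(=O)c(cc3c[n:9]2)-c2c(Cl)cccc2Cl)C)[CH2:8][CH2:5][N:1]([O:4]c2cccnc2)[CH2:7]1`

B: OrbMol v2 (a neural network potential) provided both geometries and energies.

A: What folds here?

B: The piperazine, along C8-C5-N1-C7-C6-N2. The step is a piperazine ring moving out of its chair.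

A: And what sits on that ring?

B: N2 is bonded to C6, C8 and C3, and C3 belongs to the pyrimidine, with N9 beside it. N1 is bonded to C5, C7 and O4, and O4 leads on to the pyridine. Across the ring, N1 faces N2. C5-C8 and C7-C6 are the carbon links between them, and those methylene carbons carry hydrogens only.

A: The drawing leaves the shape open. Does O4 stand axial or equatorial on N1?

B: In the chair, O4 on N1 is equatorial.

A: Where does the ring go from there?

B: A chair lies at the start and a boat-like form at the end.

A: Does N1 flatten on the way over?

B: At the saddle point the sum of the three bond angles at N1 comes to 321°; it is about 325° in the chair and about 325° in the boat-like form.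

A: How does the piperazine lie against the pyrimidine around C3-N2?

B: The tilt about C3-N2, counted from flat, is about 0° at the saddle.

A: How deep is the pucker at each point?

B: The ring's puckering amplitude is 0.58 Å in the chair, 0.64 Å in the transition state and 0.74 Å in the boat-like form.

A: What is the barrier?

B: Numbers mean gas-phase electronic energy, measured from the first minimum, where nothing else is named. The ring climbs a barrier of 7.6 kcal/mol in electronic energy. The barrier is that of one starting conformer.

A: And in free energy?

B: The same step costs a barrier of 8.0 kcal/mol in free energy at 298 K, Grimme's treatment of low modes.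

A: Where does the ring end up?

B: The second minimum sits 5.9 kcal/mol above the first in electronic energy. In free energy at 298 K, end minus start is 5.8 kcal/mol.

A: And from there?

B: The ring faces a return barrier of 1.7 kcal/mol in electronic energy.

A: What stands behind these energies?

B: The potential approximates ωB97M-V/def2-TZVPD.

A: And what lies outside this walk?

B: Other ways out of this chair, and the other chair, were not computed.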